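The bonds to be made and broken stand in this reaction: `c1coc([C@@H:8]([CH:1]=[CH2:3])[O:7][C:6]#[N:5])c1>>c1coc(/[CH:8]=[CH:1]/[CH2:3][N:5]=[C:6]=[O:7])c1`. N5-C3 forms and O7-C8 breaks, in the same step.

The step drawn here, read from left to right, is a [3,3]-sigmatropic rearrangement of an allylic cyanate or thiocyanate to an isocyanate or isothiocyanate.

What is the starting molecule? The reactant `[CH2:3]=[CH:1][C@@H:8]([O:7][C:6]#[N:5])c1ccco1` is an allylic cyanate. Its centre is C8, a stereocentre with four different neighbours: one hydrogen, the oxygen O7, the vinyl group made of C1 and C3, and a furan ring. O7 links C8 to C6, and C6 carries N5 through a triple bond. N5 is a terminal nitrogen, joined to nothing else in the reactant.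

What does the product look like? The product `[O:7]=[C:6]=[N:5][CH2:3]/[CH:1]=[CH:8]/c1ccco1` is an isocyanate. N5 now stands between the methylene carbon C3 and C6, and C6 carries O7 as a terminal oxygen. The chain runs from the furan ring through C8 and C1 to C3. The double bond between C8 and C1 is drawn trans, and the stereocentre at C8 is gone.

Which other bonds change in the drawn structures? C6-O7 rises to a double bond. N5-C6 goes from a triple bond to a double bond. C1-C3 drops to a single bond, and C8-C1 rises to a double bond. The carbon-carbon double bond has thus moved along the three-carbon chain, and the nitrogen has taken the place of the oxygen as the link to that chain, at its other end.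

What sits on the reacting atoms? The one group beyond hydrogen is the furan ring on C8. This ring has five atoms, four of them carbon and one oxygen, and it is joined to C8 through the ring carbon next to the ring oxygen. The ring is drawn the same on both sides of the arrow. C1 bears one hydrogen, and C3 bears two hydrogens and no other group. C6, N5 and O7 bear no hydrogen at all.

Which atoms take part at the saddle point? There the reacting atoms form a ring of six atoms: N5, C6, O7, C8, C1 and C3.

How far a bond has come means the share that it has made of its change in Wiberg bond order between the path's two ends; energies are electronic, at B3LYP-D3(BJ)/def2-SVP, in the gas phase, counted from the minimum at the reactant end of the path. 6.5 kcal/mol is the barrier, -36.4 kcal/mol the reaction energy. The saddle point has N5-C3 at 2.80 Å (bond order 0.08) and O7-C8 at 1.97 Å (bond order 0.37).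

There the two forming and breaking bonds have come 30% of their way on the mean; in its class, 162 steps computed alike, the median is 38% and eight of ten lie between 34% and 41%: this step lies under the lower end of that span. These steps split at their median reaction energy, -29.8 kcal/mol: the more downhill half has its saddle points at a median of 36%, the other half at 40%: in this class the bonds have come less far at the saddle points of the more downhill steps; this step is of the more downhill half. Beside two other classes computed alike, from the most downhill on, each with its median reaction energy and the median of how far the bonds have come at its saddle points: 166 steps of the kind a 1,3-dipolar cycloaddition of a nitrile ylide to an alkene: -61.9 kcal/mol, 23%; this step's own class, 162 steps: -29.8 kcal/mol, 38%; 152 steps of the kind a [1,5]-sigmatropic shift of a silyl group around a cyclopentadiene ring: +1.4 kcal/mol, 51%. Within 4 points of the median of this step's class: there lie eight of ten or more of its steps, and so much a next step of the class has to allow for; less far the more downhill that next step is. For steps of this kind the more reliable ωB97M-V/def2-TZVP puts the reaction energy about 6 kcal/mol higher than B3LYP-D3(BJ)/def2-SVP does, which would make it about -30 kcal/mol for this step. ωB97M-V/def2-TZVP also gives this step a barrier of 12.7 kcal/mol. At ωB97M-V/def2-TZVP the median reaction energy for this step's class would be about -24 kcal/mol in place of -29.8 kcal/mol. At ωB97M-V/def2-TZVP the median reaction energy for the 1,3-dipolar cycloaddition of a nitrile ylide to an alkene would be about -70 kcal/mol in place of -61.9 kcal/mol.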